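Which bonds have to be made and broken in `C[N+:7](=[CH2:9])[N-:8]C(=O)C(F)(F)F.CS(=O)(=O)/[CH:3]=[CH:1]/C>>CS(=O)(=O)[C@@H:3]1[CH2:9][N:7](C)[N:8](C(=O)C(F)(F)F)[C@H:1]1C`? As drawn, from left to right, this step is a 1,3-dipolar cycloaddition of an azomethine imine to an alkene. Two bonds form, C9-C3 and N8-C1. What is gone on the product side? C9-N7 drops to a single bond. C3-C1 drops to a single bond as well.

Now look at each molecule in turn. On the left you have `C[N+:7](=[CH2:9])[N-:8]C(=O)C(F)(F)F`, whose formal charges sit on two bonded nitrogen atoms: plus on N7, minus on N8. N7 also carries a methyl group and the double bond to C9, and C9 is a methylene end. N8 carries a trifluoroacetyl group, joined through its carbonyl carbon. Beside it stands `CS(=O)(=O)/[CH:3]=[CH:1]/C`, an alkene with one hydrogen on each of its two carbons. What else sits at those carbons? C3 bears the methylsulfonyl group, joined through sulfur, and C1 bears a methyl group. The two groups are drawn trans across the double bond.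

On the right you have one molecule, `CS(=O)(=O)[C@@H:3]1[CH2:9][N:7](C)[N:8](C(=O)C(F)(F)F)[C@H:1]1C`. It is a saturated five-membered ring of three carbon atoms and two bonded nitrogen atoms, and it carries no formal charge. C9 is now a ring methylene between N7 and C3. N8 now has three bonds to heavy atoms: to N7, to the carbonyl carbon and to C1. C3 and C1 are neighbouring ring carbons, and each is drawn with a defined configuration.

Each reaction energy is taken between the separate, relaxed molecules of the two sides; one set of geometries, optimised at B3LYP-D3(BJ)/def2-SVP, serves both levels; electronic energies in the gas phase are used throughout. At M06-2X/def2-TZVP this step's reaction energy is -41.2 kcal/mol; at ωB97M-V/def2-TZVP it is -44.1 kcal/mol, a shift of -2.9 kcal/mol. Within the class, over 238 counted steps, shifts run from -3.4 kcal/mol to -2.3 kcal/mol in eight cases of ten, with a median of -2.9 kcal/mol; this step, one of those counted, lies inside that span. For a further step in this class, take 2.9 kcal/mol off the value at M06-2X/def2-TZVP, and the result estimates that step's reaction energy at ωB97M-V/def2-TZVP, give or take 0.6 kcal/mol, as far as that span reaches from the median; the margin tells how well the one level can stand in for the other in this class, not how accurate either is. On this step -41.2 kcal/mol less 2.9 kcal/mol gives -44.1 kcal/mol, which is the value computed at ωB97M-V/def2-TZVP to the tenth.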